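What strikes you first on seeing `[N-:4]=[N+:9]=[O:1].COC(OC)/[CH:8]=[CH:7]/C>>COC(OC)[C@@H:8]1[N:4]=[N:9][O:1][C@H:7]1C`? The forecaster thought of a short, stiff dipole that should cost a good deal to bend toward a ring. As drawn, from left to right, this step is a 1,3-dipolar cycloaddition of nitrous oxide to an alkene. Partner A is `[N-:4]=[N+:9]=[O:1]`, which bears O1, N4 and N9, and partner B is `C/[CH:7]=[CH:8]/C(OC)OC`, which bears C7 and C8.

Read the drawing with me before going further. O1 ends up on C7 and N4 ends up on C8, so two bonds form, O1-C7 and N4-C8. O1-N9 and C7-C8 each drop to a single bond. C7 carries the methyl group, and C8 carries the carbon with the two methoxy groups. The product is a five-membered ring of O1, N9, N4, C8 and C7.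

So how high is the climb going to be? The forecaster expected the bending of partner A to be a heavy cost. It reasoned that the alkene would be only weakly activated. It mistakenly judged both groups on the alkene to be mild electron releasers by induction, though the acetal group is in fact inductively withdrawing, and it saw no conjugating acceptor between them. It expected the frontier-orbital gap to stay large and the barrier to stay high. With those two thoughts in hand, the forecaster settled on a figure for the barrier.

Next, what about the two new contacts? The forecaster reasoned that the nitrogen end has the larger orbital coefficient and is the softer terminus. It judged C8 to be the carbon better able to accept that end. The harder oxygen end should be slower to bond to the methyl-bearing C7. You would therefore expect N4-C8 to be the shorter contact and O1-C7 the longer one, and the forecaster put a figure on each.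

And where on the path should the transition state stand? The forecaster thought that the height of the barrier would come from the bending cost and not from bonds that are nearly made. It pictured forming bonds that are still long and an alkene only moderately pyramidalised. It concluded that the transition state should be central.

Now open the calculation. Energies are given in electronic energy at ωB97M-V/def2-TZVP//B3LYP-D3(BJ)/def2-SVP in the gas phase and a barrier is counted from the separated molecules, unless something else is named. How high is the climb? One figure to keep in view is a 22.0 kcal/mol barrier at B3LYP-D3(BJ)/def2-SVP in the gas phase, in electronic energy, above the separated molecules. The figure to judge is a 27.3 kcal/mol barrier at ωB97M-V/def2-TZVP//B3LYP-D3(BJ)/def2-SVP in the gas phase, in electronic energy, above the separated molecules. The blind forecast of 28.0 kcal/mol for the barrier in electronic energy above the separated molecules at ωB97M-V/def2-TZVP//B3LYP-D3(BJ)/def2-SVP in the gas phase came out 0.7 kcal/mol too high, which counts as a hit.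

Where does that energy go? Split the transition state into its two partners and look at each. Partner A needs 33.9 kcal/mol of electronic energy to distort partner A into its transition-state shape at B3LYP-D3(BJ)/def2-SVP in the gas phase. Partner B needs 9.4 kcal/mol of electronic energy to distort partner B into its transition-state shape at B3LYP-D3(BJ)/def2-SVP in the gas phase. Against these stands an electronic interaction energy of -21.4 kcal/mol between the two distorted partners at the transition state at B3LYP-D3(BJ)/def2-SVP in the gas phase.

What does the saddle point itself look like? It has a single imaginary frequency of 437i cm-1, and along the path the bonds change in one stage. Take the oxygen side of the ring: the optimised structure has O1-C7 measuring 2.10 Å at the transition state. The forecast of 2.30 Å for O1-C7 came out 0.20 Å too long. The nitrogen side comes next, with N4-C8 measuring 2.02 Å. The forecast of 2.12 Å for N4-C8 came out 0.10 Å too long, which counts as a hit. Once the ring has closed, you find O1-C7 measuring 1.45 Å at the product end of the path and N4-C8 measuring 1.48 Å.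

How far have the bonds come at the saddle point? By bond order is meant the Wiberg bond order in the IAO basis, by charge the IAO charge, at B3LYP-D3(BJ)/def2-SVP. The new contacts carry a bond order of 0.32 for O1-C7 at the transition state and a bond order of 0.43 for N4-C8. The old framework keeps a bond order of 1.39 for O1-N9, a bond order of 1.46 for C7-C8 and a bond order of 2.09 for N4-N9. What has happened to the charge? Partner A has taken up 0.17 e of charge at the transition state, and partner B has given up 0.17 e of charge at the transition state. Now put the progress of each new bond into words. O1-C7 has made 35% of its change in bond order at the transition state, and N4-C8 has made 44% of its change in bond order. The pair shows a synchronicity of 0.89 at the transition state. On average the two forming bonds stand at 40% of their change in bond order at the transition state. The blind forecast that the transition state would be central does not hold: this is an early transition state.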